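How high is the barrier of the step `O=[C:9]1[O:8][C@@H:1]2[CH:2]=[CH:10][C@@:6]1(Cl)[CH:5]=[C:11]2c1ncco1>>O=[C:9]=[O:8].Cl[c:6]1[cH:10][cH:2][cH:1][c:11](-c2ncco2)[cH:5]1`, and on what does that figure depend?

C6 carries the chlorine and is bonded to C9, the carbonyl carbon of the lactone bridge. C1 carries a hydrogen and is bonded to O8, the other bridge atom. The oxazolyl group sits on C11, directly next to C1, and C5 links C11 to C6. The ring carbons C2 and C10 share a double bond, as do C5 and C11. The bonds C6-C9 and C1-O8 must break; O8 and C9 then leave as carbon dioxide, and the carbons C1, C2, C10, C6, C5 and C11 remain as a benzene ring that keeps the chlorine and the oxazolyl group. The step drawn here, read from left to right, is a retro-Diels-Alder loss of carbon dioxide from the bicyclic adduct of a 2-pyrone and an alkyne.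

The forecaster reasoned that the new benzene ring and the carbon dioxide would release a great deal of energy and that opening the bicyclic skeleton would add to it. The forecaster thought that the chlorine on C6 should help any partial positive charge at that carbon. It reasoned that the oxazolyl group on C11 would extend the delocalization as the ring flattened and that this would lower the transition state somewhat.

The energy of the saddle point is the next question. For what follows, energies are given in electronic energy at ωB97M-V/def2-TZVP//B3LYP-D3(BJ)/def2-SVP in the gas phase, unless something else is named, and a barrier is counted from the reactant at its lowest located minimum. The calculation finds a 20.2 kcal/mol barrier in electronic energy above the reactant at its lowest located minimum at ωB97M-V/def2-TZVP//B3LYP-D3(BJ)/def2-SVP in the gas phase. The blind forecast of 24.0 kcal/mol for the barrier in electronic energy above the reactant at its lowest located minimum at ωB97M-V/def2-TZVP//B3LYP-D3(BJ)/def2-SVP in the gas phase was 3.8 kcal/mol too high.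

The height depends on where the count starts, and the path offers a second zero at its reactant end. Taken from that point, the saddle point has an 18.6 kcal/mol barrier in electronic energy above the minimum at the reactant end of the path at ωB97M-V/def2-TZVP//B3LYP-D3(BJ)/def2-SVP in the gas phase.

The level of theory is the next variable. Keeping the structures of the saddle point and of the minima on both sides as B3LYP-D3(BJ)/def2-SVP gave them, the barrier in electronic energy above the reactant at its lowest located minimum in the gas phase is 15.6 kcal/mol at B3LYP-D3(BJ)/def2-SVP, 15.3 kcal/mol at B3LYP/6-31G(d), 18.9 kcal/mol at PBE0-D3(BJ)/def2-SVP, 18.0 kcal/mol at PBE0-D3(BJ)/def2-TZVP and 20.2 kcal/mol at ωB97M-V/def2-TZVP. Each of these levels can also be set against the level of the geometry. In the first comparison, going from B3LYP-D3(BJ)/def2-SVP to B3LYP/6-31G(d)//B3LYP-D3(BJ)/def2-SVP, in electronic energy in the gas phase, moves the barrier, counted from the reactant at its lowest located minimum, by 0.3 kcal/mol, which counts as about the same. In the second, going from B3LYP-D3(BJ)/def2-SVP to PBE0-D3(BJ)/def2-SVP//B3LYP-D3(BJ)/def2-SVP, in electronic energy in the gas phase, raises the barrier, counted from the reactant at its lowest located minimum, by 3.3 kcal/mol. In the third, going from B3LYP-D3(BJ)/def2-SVP to PBE0-D3(BJ)/def2-TZVP//B3LYP-D3(BJ)/def2-SVP, in electronic energy in the gas phase, raises the barrier, counted from the reactant at its lowest located minimum, by 2.4 kcal/mol.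

Two solvents remain, each treated with two continuum models. For the first solvent, going from the gas phase to a conductor-like polarizable continuum model of acetonitrile at B3LYP-D3(BJ)/def2-SVP, in electronic energy, moves the barrier, counted from the reactant at its lowest located minimum, by 0.5 kcal/mol, which counts as about the same. With its second model, going from the gas phase to the SMD (solvation model based on density) continuum model of acetonitrile at B3LYP-D3(BJ)/def2-SVP, in electronic energy, moves the barrier, counted from the reactant at its lowest located minimum, by 0.3 kcal/mol, which counts as about the same. For the other solvent, going from the gas phase to a conductor-like polarizable continuum model of toluene at B3LYP-D3(BJ)/def2-SVP, in electronic energy, moves the barrier, counted from the reactant at its lowest located minimum, by 0.2 kcal/mol, which counts as about the same. With the second model there, going from the gas phase to the SMD (solvation model based on density) continuum model of toluene at B3LYP-D3(BJ)/def2-SVP, in electronic energy, moves the barrier, counted from the reactant at its lowest located minimum, by 0.0 kcal/mol, which counts as about the same.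

Where the step leads is the last question. The path ends with a reaction energy of -53.7 kcal/mol in electronic energy between the minima at the two ends of the path at ωB97M-V/def2-TZVP//B3LYP-D3(BJ)/def2-SVP in the gas phase. The step also shows a reaction energy of -59.9 kcal/mol in electronic energy between the minima at the two ends of the path at B3LYP-D3(BJ)/def2-SVP in the gas phase. The calculation adds a reaction energy of -47.5 kcal/mol in electronic energy between the separate, relaxed molecules of the two sides at ωB97M-V/def2-TZVP//B3LYP-D3(BJ)/def2-SVP in the gas phase. The blind forecast of -38.0 kcal/mol for the reaction energy in electronic energy between the separate, relaxed molecules of the two sides at ωB97M-V/def2-TZVP//B3LYP-D3(BJ)/def2-SVP in the gas phase was 9.5 kcal/mol too high.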